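`C=C/[CH:1]=[N+:2](/C)[O-:3].C[C:5](C=O)=[CH2:7]`

Two bonds have to be made in this step, C1-C5 and O3-C7, and the drawing shows none broken outright. C1-N2 drops to a single bond and C5-C7 drops to a single bond, while N2-O3 is drawn single on both sides. The step as drawn is `C=C/[CH:1]=[N+:2](/C)[O-:3].C[C:5](C=O)=[CH2:7]>>C=C[C@H:1]1[N:2](C)[O:3][CH2:7][C@@:5]1(C)C=O`. As drawn, from left to right, this step is a 1,3-dipolar cycloaddition of a nitrone to an alkene.

In the nitrone, C1 carries a vinyl group and one hydrogen, and it is double-bonded to N2. N2 bears a methyl group and O3, with a formal positive charge on N2 and a formal negative charge on O3. In the alkene, C5 carries a methyl group and a formyl group, and C7 is a methylene end. The new bonds join C1 to C5 and O3 to C7, so a ring of five atoms closes: C1, N2, O3, C7 and C5. In the product, C1 keeps its vinyl group and C5 has four carbon neighbours: C1, C7, the methyl carbon and the formyl carbon. N2 keeps its methyl group and is neutral, as is O3. The transition state treated here is the exo, s-trans one, with the formyl group as the reference group.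

What the structures leave open is how the energy runs between these two ends, and that needs a calculation. The level is B3LYP-D3(BJ)/def2-SVP in the gas phase, the energies are given in electronic energy and a barrier is counted from the complex of the two partners, unless something else is named. Throughout, charges are IAO charges and bond orders are Wiberg bond orders in the IAO basis. The pairs to look at are C1 with C5, which must end up bonded, and O3 with C7. What separates the atoms of each pair on the way up? At 27% of the stretch of the path in which the bonds change, the electronic energy at B3LYP-D3(BJ)/def2-SVP in the gas phase is 12.0 kcal/mol above the complex of the two partners, with C1-C5 at 2.60 Å (bond order 0.10), O3-C7 at 2.12 Å (0.23).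

Attention now moves to the saddle point between the two ends. Where does the transition state lie? The transition state is reached at 53% of the stretch of the path in which the bonds change. Judged by how far the bond changes have come at the transition state, 45% on average (under 40% early, over 60% late), the transition state is central; the per cent of the stretch says where it lies on the way, which is another measure. How high is the barrier? The step faces a barrier that comes to 18.6 kcal/mol above the complex of the two partners, in electronic energy at B3LYP-D3(BJ)/def2-SVP in the gas phase. Beside it stands a barrier that comes to 20.7 kcal/mol above the complex of the two partners, in electronic energy at ωB97M-V/def2-TZVP//B3LYP-D3(BJ)/def2-SVP in the gas phase. The path has a single stage.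

On the product side of the transition state, the four atoms to look at are again C1, C5, O3 and C7. At 97% of the stretch of the path in which the bonds change, the electronic energy at B3LYP-D3(BJ)/def2-SVP in the gas phase is 0.5 kcal/mol below the complex of the two partners, with C1-C5 at 1.73 Å (bond order 0.82), O3-C7 at 1.46 Å (0.92). At 97% of that stretch the path is not yet at its end: the energy there lies 5.4 kcal/mol above the minimum at the product end of the path. The calculation finds a reaction energy of -5.9 kcal/mol between the minima at the two ends of the path, in electronic energy at B3LYP-D3(BJ)/def2-SVP in the gas phase. On the same geometries the more reliable ωB97M-V/def2-TZVP gives this step a reaction energy of -15.2 kcal/mol.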